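Note to self: start from the groups at the reacting atoms in `COC(=O)[c:6]1c(=O)o[cH:7][cH:5][cH:9]1.c1cc([CH:2]=[CH2:3])co1>>COC(=O)[C@:6]12C(=O)O[C@H:7]([CH:5]=[CH:9]1)[C@@H:2](c1ccoc1)[CH2:3]2`.

As drawn, from left to right, this step is a Diels-Alder reaction of a 2-pyrone with an alkene.

In `COC(=O)[c:6]1[cH:9][cH:5][cH:7]oc1=O` the methyl ester group sits on C6, and C6 is also bonded to the lactone carbonyl carbon. C7 bears one hydrogen and is bonded to the ring oxygen. C5 and C9 lie between C7 and C6, each with one hydrogen. The ring as drawn has six atoms: C6, the carbonyl carbon, the ring oxygen, C7, C5 and C9. Its drawn double bonds are C6-C9 and C5-C7, and C9-C5 is a single bond linking them, which makes C6, C9, C5 and C7 the diene unit. In `[CH2:3]=[CH:2]c1ccoc1` the alkene is C2-C3. C2 bears one hydrogen and a furan ring, joined through a furan carbon that is not bonded to the furan oxygen, and C3 is a methylene end.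

Two bonds form: C6-C3 and C7-C2. The methylene end therefore joins the ester-bearing carbon, and the furan-bearing carbon joins the oxygen-bearing carbon. C2-C3 drops to a single bond, as do C6-C9 and C5-C7, while C9-C5 rises to a double bond.

New in `COC(=O)[C@@:6]12[CH:9]=[CH:5][C@@H:7](OC1=O)[C@@H:2](c1ccoc1)[CH2:3]2` is an all-carbon six-membered ring through C6, C9, C5, C7, C2 and C3, with the lactone bridge spanning C6 and C7. C6 is now a quaternary carbon, bearing the ester group, the lactone carbonyl, C9 and C3. C7 bears hydrogen, the lactone oxygen, C5 and C2.

On geometries from B3LYP-D3(BJ)/def2-SVP throughout: electronic energies in the gas phase, with barriers from the separated molecules.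

-12.2 kcal/mol: by so much this step's barrier moves from B3LYP/def2-SVP, 27.7 kcal/mol, to B3LYP-D3(BJ)/def2-SVP, 15.5 kcal/mol.

That move has a median of -12.4 kcal/mol in its class (180 steps computed alike) and runs from -13.5 kcal/mol to -11.0 kcal/mol in eight of ten: this step lies inside that span.

For a next step of this class computed alike, add the class's median to its barrier at B3LYP/def2-SVP and allow 1.4 kcal/mol either way for the barrier at B3LYP-D3(BJ)/def2-SVP: eight of ten or more of the counted steps lay inside.

This step's own barriers, 27.7 kcal/mol at B3LYP/def2-SVP and 15.5 kcal/mol at B3LYP-D3(BJ)/def2-SVP, differ by 12.2 kcal/mol; the sum with the median, 15.3 kcal/mol, is 0.2 kcal/mol off, within the allowance.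

This step is one of the 180 steps counted.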